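Look at the starting molecule with me: `CO/[CH:3]=[CH:7]/[N:6]=[CH2:1]`. You see a chain. A methoxy group sits on C3, C3 is doubly bonded to C7, C7 is singly bonded to N6, and N6 carries a terminal methylene, C1, through a double bond. Now look at the product, `CO[C@@H:3]1[N+:6](=[CH2:1])[CH-:7]1`. What has changed in the drawing? N6 has reached across C7 to its further neighbour, so C3-N6 forms and a ring of three atoms closes: C3, N6 and C7. In the same drawing C3-C7 drops to a single bond. The formal charges are new as well: N6 is drawn positive, C7 negative. The methylene C1 is still drawn doubly bonded to N6, and the methoxy group stays where it was, on C3.

Nothing has been calculated for this molecule yet, as far as you are concerned. Can a collection of related reactions tell you how high the barrier is? You need to know what that collection is.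

What makes these reactions one class: C3-N6 forms, and C3-C7 and C1-N6 change their bond order; one reactant molecule; the RGD1 data set, computed anew at B3LYP-D3(BJ)/def2-SVP. Nothing else is shared by rule. The numbers of the class are counted over 33 of the reactions of this class from the RGD1 data set that we have computed anew, drawn by lot, each with a path of our own that joins its two ends.

A word on conventions, which you need from this point on: barriers are counted from the minimum at the reactant end of the path; unless something else is named they are given in electronic energy, in the gas phase, at ωB97M-V/def2-TZVP//B3LYP-D3(BJ)/def2-SVP.

How good is such a card as an estimator? You test it on its own members, and the test yields a mean absolute error of 12.5 kcal/mol for the card's own estimate of the barrier in electronic energy (the median of the other members), each member left out in turn. How often does it land close? The count says that for 9% of the members the left-out estimate lies within two kcal/mol of the calculated barrier. Keep both numbers in view while you read on.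

Where does the collection itself sit? Its anchor is a median barrier of the class of 62.9 kcal/mol in electronic energy above the minimum at the reactant end of the path. The spread around it is marked at one end by a 10th-percentile barrier of the class of 50.2 kcal/mol and at the other end by a 90th-percentile barrier of the class of 87.7 kcal/mol. The card also holds a median reaction energy of the class of 52.7 kcal/mol in electronic energy.

Now the test for our own molecule. Here the class card's estimate of 64.0 kcal/mol for the barrier in electronic energy above the minimum at the reactant end of the path at ωB97M-V/def2-TZVP//B3LYP-D3(BJ)/def2-SVP in the gas phase, made without this reaction, came out 5.5 kcal/mol too high.

What does the calculation on this reaction itself give? The ring closure has a barrier of 58.5 kcal/mol in electronic energy above the minimum at the reactant end of the path at ωB97M-V/def2-TZVP//B3LYP-D3(BJ)/def2-SVP in the gas phase. And the product, with its two formal charges? For the step as a whole the calculation finds a reaction energy of 55.0 kcal/mol in electronic energy between the minima at the two ends of the path at ωB97M-V/def2-TZVP//B3LYP-D3(BJ)/def2-SVP in the gas phase. Where on the path does the saddle point lie? In the computed path the transition state is late.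

The geometry comes at the end, and there is one distance to ask about, that of the new bond. Among the saddle points counted on the card you find a 90th-percentile C3-N6 length of 1.94 Å at the transition states of the class. How long is the bond at our own saddle point? The optimised structure has C3-N6 at 1.71 Å at the transition state. And how did the card do on this distance? For our molecule, the class card's estimate of 1.85 Å for C3-N6 at the transition state, made without this reaction, came out 0.14 Å too long.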